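To get from one side of `CCC(=O)/[CH:6]=[CH:2]/[CH2:9][S@:7](C)=[O:8]>>CCC(=O)[C@@H:6]([CH:2]=[CH2:9])[O:8][S:7]C` to the other, C6-O8 has to be made and C9-S7 has to be broken. C6 starts as an alkene carbon bonded to the ketone carbonyl, and it ends bonded to O8, to that carbonyl and to a new vinyl group. In the same step, C6-C2 drops to a single bond, C2-C9 rises to a double bond and S7-O8 drops to a single bond. S7 keeps its methyl group and stays bonded to O8. At the transition state the reacting atoms form a ring of five atoms, and the carbonyl group on C6 is s-cis, with its oxygen on the same side of its bond to C6 as the double bond C6-C2.

As drawn, from left to right, this step is a [2,3]-sigmatropic rearrangement of an allylic sulfoxide or selenoxide (the Mislow-Evans type).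

How high is the barrier to this step? And when someone quotes that barrier, which number is meant: how far does it move with the kind of energy, with the method, with the surrounding medium?

For a start, energies are given in electronic energy at ωB97M-V/def2-TZVP//B3LYP-D3(BJ)/def2-SVP in the gas phase, unless something else is named, and a barrier is counted from the reactant at its lowest located minimum. The calculation gives a barrier of 27.7 kcal/mol in electronic energy above the reactant at its lowest located minimum at ωB97M-V/def2-TZVP//B3LYP-D3(BJ)/def2-SVP in the gas phase.

Next come the other kinds of energy, one at a time. Zero-point energy is the vibrational energy that a molecule keeps even at absolute zero. With it included, the step has a barrier of 26.7 kcal/mol in electronic energy with zero-point energy above the reactant at its lowest located minimum at ωB97M-V/def2-TZVP//B3LYP-D3(BJ)/def2-SVP in the gas phase. Moving on to enthalpy, the step shows a barrier of 26.4 kcal/mol in enthalpy above the reactant at its lowest located minimum at ωB97M-V/def2-TZVP//B3LYP-D3(BJ)/def2-SVP in the gas phase. The free-energy figure is a barrier of 27.5 kcal/mol in free energy (harmonic, 1 atm) above the reactant at its lowest located minimum at ωB97M-V/def2-TZVP//B3LYP-D3(BJ)/def2-SVP in the gas phase. With the treatment of low modes changed, the figure is a barrier of 27.0 kcal/mol in free energy (low modes after Grimme, 1 atm) above the reactant at its lowest located minimum at ωB97M-V/def2-TZVP//B3LYP-D3(BJ)/def2-SVP in the gas phase. The standard state comes last, and here the step has a barrier of 27.5 kcal/mol in free energy (harmonic, 1 M) above the reactant at its lowest located minimum at ωB97M-V/def2-TZVP//B3LYP-D3(BJ)/def2-SVP in the gas phase, and also a barrier of 27.0 kcal/mol in free energy (low modes after Grimme, 1 M) above the reactant at its lowest located minimum at ωB97M-V/def2-TZVP//B3LYP-D3(BJ)/def2-SVP in the gas phase.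

Now keep the structures and change the method. With the saddle point and the minima on both sides kept as optimised at B3LYP-D3(BJ)/def2-SVP, the barrier in electronic energy above the reactant at its lowest located minimum in the gas phase comes to 13.5 kcal/mol at B3LYP-D3(BJ)/def2-SVP, 21.0 kcal/mol at B3LYP-D3(BJ)/def2-TZVP, 21.6 kcal/mol at M06-2X/6-311+G(d,p), 27.1 kcal/mol at M06-2X/def2-TZVP and 27.7 kcal/mol at ωB97M-V/def2-TZVP. Three of those entries also come as a shift. Set against B3LYP-D3(BJ)/def2-SVP, B3LYP-D3(BJ)/def2-TZVP//B3LYP-D3(BJ)/def2-SVP raises the barrier, counted from the reactant at its lowest located minimum, by 7.5 kcal/mol, both in electronic energy in the gas phase. Next, set against B3LYP-D3(BJ)/def2-SVP, M06-2X/6-311+G(d,p)//B3LYP-D3(BJ)/def2-SVP raises the barrier, counted from the reactant at its lowest located minimum, by 8.1 kcal/mol, both in electronic energy in the gas phase. Then, set against B3LYP-D3(BJ)/def2-SVP, M06-2X/def2-TZVP//B3LYP-D3(BJ)/def2-SVP raises the barrier, counted from the reactant at its lowest located minimum, by 13.6 kcal/mol, both in electronic energy in the gas phase.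

The medium comes last, with each of two solvents treated in two ways. Going from the gas phase to a conductor-like polarizable continuum model of acetonitrile at B3LYP-D3(BJ)/def2-SVP, in electronic energy, raises the barrier, counted from the reactant at its lowest located minimum, by 2.8 kcal/mol, and going from the gas phase to the SMD (solvation model based on density) continuum model of acetonitrile at B3LYP-D3(BJ)/def2-SVP, in electronic energy, raises the barrier, counted from the reactant at its lowest located minimum, by 2.2 kcal/mol. For the second solvent, going from the gas phase to a conductor-like polarizable continuum model of toluene at B3LYP-D3(BJ)/def2-SVP, in electronic energy, raises the barrier, counted from the reactant at its lowest located minimum, by 1.6 kcal/mol, and going from the gas phase to the SMD (solvation model based on density) continuum model of toluene at B3LYP-D3(BJ)/def2-SVP, in electronic energy, raises the barrier, counted from the reactant at its lowest located minimum, by 1.4 kcal/mol.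

Where does the step lead? The step has a -5.5 kcal/mol reaction energy in electronic energy between the minima at the two ends of the path at B3LYP-D3(BJ)/def2-SVP in the gas phase. The step shows a 4.2 kcal/mol reaction energy in electronic energy between the minima at the two ends of the path at ωB97M-V/def2-TZVP//B3LYP-D3(BJ)/def2-SVP in the gas phase.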